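We start with what stands on the board: `CC(C)C[C:6]([C:9](C)=[O:3])=[C:2]=[O:8].FC(F)(F)[CH:7]=[O:4]>>CC(C)C[C:6]1=[C:9](C)[O:3][C@@H:7](C(F)(F)F)[O:4][C:2]1=[O:8]`. The left-hand molecule, `C[C:9](=[O:3])[C:6](=[C:2]=[O:8])CC(C)C`, carries an isobutyl chain on C6, and C9 next to it carries a methyl group and O3. C2 stands in the ketene unit with O8. The aldehyde `[O:4]=[CH:7]C(F)(F)F` brings C7 and O4, and on C7 it carries a trifluoromethyl group. In the other member the aldehyde is `[CH2:7]=[O:4]`, and the same position carries hydrogen. That is our one change, and it sits directly on C7, an atom that gains a bond. O3-C7 forms, and C2-O4 forms at the other end of the aldehyde. We end at a six-membered ring, `CC1=C(CC(C)C)C(=O)O[C@H](C(F)(F)F)O1`, with `CC1=C(CC(C)C)C(=O)OCO1` as its counterpart.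

What should a group on C7 do? The forecaster reasoned that the trifluoromethyl group would pull electron density from C7 and make that carbon much more electrophilic. The forecaster pictured the acyl oxygen as a poor nucleophile. The forecaster argued that the group would help that oxygen close onto C7. It thought that the aldehyde of the hydrogen member would still be a good partner. It expected the trifluoromethyl member to have the lower barrier, and it guessed a size for the gap.

Barriers are counted from the separated molecules; unless something else is named they are given in electronic energy, in the gas phase, at ωB97M-V/def2-TZVP//B3LYP-D3(BJ)/def2-SVP. The blind forecast that the trifluoromethyl member would have the lower barrier holds: the barrier in electronic energy above the separated molecules at ωB97M-V/def2-TZVP//B3LYP-D3(BJ)/def2-SVP in the gas phase for the trifluoromethyl member, 4.8 kcal/mol, is lower than that for the hydrogen member, 6.5 kcal/mol. On the size of the gap, the blind forecast of 3.0 kcal/mol for the gap by which the trifluoromethyl member would lie below the other, both barriers taken in electronic energy above the separated molecules at ωB97M-V/def2-TZVP//B3LYP-D3(BJ)/def2-SVP in the gas phase, came out 1.3 kcal/mol too large, which counts as a hit. Going from hydrogen to trifluoromethyl on C7, the barrier in electronic energy above the separated molecules at ωB97M-V/def2-TZVP//B3LYP-D3(BJ)/def2-SVP in the gas phase of the trifluoromethyl member lies 1.7 kcal/mol below that of the hydrogen member.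

Now we look at the two transition states, one bond at a time. Bond orders are Wiberg bond orders in the IAO basis, at B3LYP-D3(BJ)/def2-SVP. The bond at the atom we changed is O3-C7. In the optimised structures, O3-C7 at the transition state of the hydrogen member, 2.07 Å, is longer than that bond at the transition state of the trifluoromethyl member, 1.93 Å. In terms of bond order, the share of its change in bond order that O3-C7 has made at the transition state of the trifluoromethyl member, 33%, is larger than that at the transition state of the hydrogen member, 23%.

The other forming bond is C2-O4. The two members are about the same in the C2-O4 distance and the share of its change in bond order that C2-O4 has made, all at the transition state. Within the hydrogen member, O3-C7 at the transition state of the hydrogen member, 2.07 Å, and C2-O4, 2.09 Å, are about the same, and O3-C7 and C2-O4 are about equally far along at the transition state of the hydrogen member. Within the trifluoromethyl member, C2-O4 at the transition state of the trifluoromethyl member, 2.07 Å, is longer than O3-C7, 1.93 Å. Along the path, the transition state is early in both members.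

Let us go to the end of the step, where the ring is closed. There, the reaction energy in electronic energy between the separate, relaxed molecules of the two sides at ωB97M-V/def2-TZVP//B3LYP-D3(BJ)/def2-SVP in the gas phase for the hydrogen member, -36.0 kcal/mol, is lower than that for the trifluoromethyl member, -34.7 kcal/mol.

Does the O3-C7 distance go along with the barrier in this pair?

In this pair the lower barrier in electronic energy above the separated molecules at ωB97M-V/def2-TZVP//B3LYP-D3(BJ)/def2-SVP in the gas phase goes with the shorter O3-C7 distance at the transition state.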